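Study notes, for later use. The step: `Cl[C:7]1=[CH:1][CH:9]=[CH:6]CC1.C[C:2]#[C:3]C=O>>C[C:2]1=[C:3](C=O)[C@:7]2(Cl)CC[C@H:6]1[CH:9]=[CH:1]2`. Reading the drawing: C7 carries the chlorine and sits in a six-membered ring, with C1 as its neighbour on the diene side and a methylene carbon on the other. C6, at the far end of the diene, carries only hydrogen, and so do C1 and C9 between the two ends. On the alkyne, C3 carries the aldehyde group and C2 the methyl group. C7-C3 forms and C6-C2 forms, so the chlorine-bearing carbon meets the aldehyde-bearing carbon, and the methyl-bearing carbon meets C6. Two bonds form. C1-C9 rises to a double bond, C7-C1 and C9-C6 each drop to a single bond, and C3-C2 goes from triple to double. At the transition state the reacting atoms make a ring of six.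

As drawn, from left to right, this step is a Diels-Alder reaction with an alkyne as the dienophile. Turning an acyl group about its bond to the alkyne carbon can give more than one saddle point, and only one of them is given here, so its barrier is not shown to be the lowest; a check of eight reactions of amide, aldehyde, trifluoromethyl ketone and diester alkynes (b3lyp-d3bj with def2-svp, up to five starts each) found two to four, the two lowest about the same in height on six, close on two.

Open points for this saddle point: how high is it, from which starting point is that height counted, and what becomes of the number when the level changes and the geometries stay put?

Convention first: what follows is electronic energy at ωB97M-V/def2-TZVP on geometries from B3LYP-D3(BJ)/def2-SVP in the gas phase, with each barrier counted from the separated molecules, wherever nothing else is named. The saddle point stands at a barrier of 21.2 kcal/mol at ωB97M-V/def2-TZVP//B3LYP-D3(BJ)/def2-SVP in the gas phase, in electronic energy, above the separated molecules.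

Now the other zero. The two partners also form a complex at the reactant end of the path, and that minimum is a starting point of its own. Counting from it, I note a barrier of 27.1 kcal/mol at ωB97M-V/def2-TZVP//B3LYP-D3(BJ)/def2-SVP in the gas phase, in electronic energy, above the complex of the two partners. Next, the gap between the two zeros at the level that produced the geometries. Counted from the complex of the two partners the barrier in electronic energy at B3LYP-D3(BJ)/def2-SVP in the gas phase is 8.7 kcal/mol higher than counted from the separated molecules. The depth of the complex is no sharp number here: in a double-zeta basis close partners borrow each other's basis functions, and that lowers both the complex and the transition state by a few kcal/mol against the separated molecules.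

On to the level of theory, with the structures held fixed. The barrier in electronic energy above the separated molecules in the gas phase, always with the saddle point and the minima on both sides as optimised at B3LYP-D3(BJ)/def2-SVP, comes to 12.2 kcal/mol at B3LYP-D3(BJ)/def2-SVP, 22.4 kcal/mol at B3LYP/6-31G(d), 17.5 kcal/mol at M06-2X/6-31G(d), 10.8 kcal/mol at PBE0-D3(BJ)/def2-SVP and 21.2 kcal/mol at ωB97M-V/def2-TZVP. I also want the offsets on hand one by one. With B3LYP-D3(BJ)/def2-SVP as the reference, B3LYP/6-31G(d)//B3LYP-D3(BJ)/def2-SVP gives a barrier, counted from the separated molecules, that is 10.2 kcal/mol higher, in electronic energy in the gas phase. Next in my notes, with B3LYP-D3(BJ)/def2-SVP as the reference, M06-2X/6-31G(d)//B3LYP-D3(BJ)/def2-SVP gives a barrier, counted from the separated molecules, that is 5.3 kcal/mol higher, in electronic energy in the gas phase. Last of the three, with B3LYP-D3(BJ)/def2-SVP as the reference, PBE0-D3(BJ)/def2-SVP//B3LYP-D3(BJ)/def2-SVP gives a barrier, counted from the separated molecules, that is 1.4 kcal/mol lower, in electronic energy in the gas phase.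

Finally, where the step leads: the bridged bicyclic product `CC1=C(C=O)[C@@]2(Cl)C=C[C@@H]1CC2`. The step has a -42.1 kcal/mol reaction energy at ωB97M-V/def2-TZVP//B3LYP-D3(BJ)/def2-SVP in the gas phase, in electronic energy, between the minima at the two ends of the path. The geometry level gives a -39.1 kcal/mol reaction energy at B3LYP-D3(BJ)/def2-SVP in the gas phase, in electronic energy, between the minima at the two ends of the path.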